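Read as drawn, `CC(C)(C)[CH:7]=[N+:8]=[N-:4].C[C:6]#[C:1]Br>>CC(C)(C)[C@@H:7]1[N:8]=[N:4][C:1](Br)=[C:6]1C` has a tert-butyl group and one hydrogen on C7, the diazo carbon, a methyl group on C6 and a bromine atom on C1. The step drawn here, read from left to right, is a 1,3-dipolar cycloaddition of a diazo compound to an alkyne. The diazo compound, `CC(C)(C)[CH:7]=[N+:8]=[N-:4]`, offers a chain of three reacting atoms: C7 is doubly bonded to N8, which carries the formal positive charge, and N8 is doubly bonded to N4, the end atom, which carries the formal negative charge. The tert-butyl group is attached directly to C7 through its central carbon, so the carbon end of the chain bears that one alkyl group and one hydrogen. The alkyne, `C[C:6]#[C:1]Br`, offers two reacting atoms joined by the triple bond C6-C1. Each of them has one substituent: the methyl group on C6 and the bromine atom on C1. The drawing pairs the two molecules in one way: C7 meets the methyl-bearing C6, and N4 meets the bromine-bearing C1. Two bonds form, C7-C6 and N4-C1. C7-N8 drops to a single bond. C6-C1 drops to a double bond. At the saddle point the reacting atoms form a ring of five atoms. New in the product, `C[C:6]1=[C:1](Br)[N:4]=[N:8][C@H:7]1C(C)(C)C`, is a ring of five atoms closed by the bonds C7-C6 and N4-C1, and no formal charge remains. C7 now bears its hydrogen, the tert-butyl group, N8 and C6, and is drawn with one configuration; C1 bears the bromine atom and N4, and C6 bears the methyl group and C7. Electronic energies in the gas phase, barriers from the separated molecules; both levels on geometries from B3LYP-D3(BJ)/def2-SVP. -2.0 kcal/mol: by so much this step's barrier moves from M06-2X/def2-TZVP, 18.7 kcal/mol, to ωB97M-V/def2-TZVP, 16.7 kcal/mol. The class's own record, 226 steps computed alike: a median move of -1.9 kcal/mol, eight of ten from -2.4 kcal/mol to -1.4 kcal/mol: this step lies inside that span. The barrier at M06-2X/def2-TZVP with the class's median added came within 0.5 kcal/mol of the barrier at ωB97M-V/def2-TZVP in eight of ten or more of these steps: allow for as much on a next step of the class. Tried on this step: 16.8 kcal/mol expected, 16.7 kcal/mol found at ωB97M-V/def2-TZVP: off by 0.1 kcal/mol, inside the allowance.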